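Let me start from the drawing: `C[C:9]#[C:2][CH2:6][O:8][S@@:3](=O)c1ccc([N+](=O)[O-])cc1>>C[C:9](=[C:2]=[CH2:6])[S:3](=O)(c1ccc([N+](=O)[O-])cc1)=[O:8]`. C9-S3 has to form and C6-O8 has to break. The step drawn here, read from left to right, is a [2,3] rearrangement of a propargyl sulfinate to an allenyl sulfone.

Now the neighbours. C9 carries a methyl group and stands in a triple bond to C2. C6 is a methylene carbon between C2 and O8. O8 links C6 to S3. S3 also holds a second oxygen and a benzene ring with a nitro group para to sulfur. S3 is a stereocentre in the reactant as drawn, and in the product it is none.

Next I read the product. C9-C2 drops to a double bond. C2-C6 rises to a double bond. O8-S3 rises to a double bond. C9, C2 and C6 end as a chain of two double bonds, and sulfur ends with two doubly bonded oxygens.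

Is there an intermediate between the two ends? The path runs in one stage. At the saddle point the reacting atoms C9, C2, C6, O8 and S3 form a ring of five atoms.

How long are the two key bonds there? The optimised structure has 2.33 Å for C9-S3 and 1.92 Å for C6-O8 at the transition state. For scale I take C6-O8 measuring 1.44 Å at the reactant end of the path and C9-S3 measuring 1.82 Å at the product end of the path.

Bond orders are Wiberg bond orders in the IAO basis and charges are IAO charges, at B3LYP-D3(BJ)/def2-SVP. How far has each bond come? C9-S3 has made 40% of its change in bond order at the transition state, and C6-O8 has made 52% of its change in bond order. On average the two forming and breaking bonds stand at 46% of their change in bond order. Where does that put the saddle point between the two ends? The transition state is central.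

And C9-C2, C2-C6 and O8-S3? I read a bond order of 2.30 for C9-C2 at the transition state, a bond order of 1.41 for C2-C6 and a bond order of 0.98 for O8-S3.

What happens to the charge on the sulfur-oxygen pair? O8 shows a charge of -0.56 e on O8 at the reactant end of the path and a charge of -0.71 e on O8 at the transition state. S3 shows a charge of 1.24 e on S3 at the reactant end of the path and a charge of 1.49 e on S3 at the transition state.

Now the height of the climb. The setting, unless another is named: free energy (harmonic, 1 M), ωB97M-V/def2-TZVP//B3LYP-D3(BJ)/def2-SVP, the gas phase, with a barrier measured from the minimum at the reactant end of the path. The calculation gives a 34.2 kcal/mol barrier above the minimum at the reactant end of the path, in free energy (harmonic, 1 M) at ωB97M-V/def2-TZVP//B3LYP-D3(BJ)/def2-SVP in the gas phase.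

What does a continuum of acetonitrile do? The barrier, counted from the minimum at the reactant end of the path, falls by 1.3 kcal/mol on the way from the gas phase into a conductor-like polarizable continuum model of acetonitrile, at B3LYP-D3(BJ)/def2-SVP, in electronic energy. And toluene? The barrier, counted from the minimum at the reactant end of the path, moves by 0.0 kcal/mol on the way from the gas phase into the SMD (solvation model based on density) continuum model of toluene, at B3LYP-D3(BJ)/def2-SVP, in electronic energy: the two values count as about the same.

Where does the step end? It ends with a -9.5 kcal/mol reaction energy between the minima at the two ends of the path, in free energy (harmonic, 1 M) at ωB97M-V/def2-TZVP//B3LYP-D3(BJ)/def2-SVP in the gas phase.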